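Which bonds have to be made and broken, atom by atom, in `C[Si](C)(C)[C:1]1=[CH:8][C@H:3]2[CH:7]=[CH:6][C@@H:5]1[CH2:10][CH2:4]2>>C[Si](C)(C)[c:1]1[cH:8][cH:3][cH:7][cH:6][cH:5]1.[CH2:10]=[CH2:4]`?

As drawn, from left to right, this step is a retro-Diels-Alder loss of an alkene from a bicyclooctadiene to an arene.

Two bonds have to break, C3-C4 and C5-C10, and the drawing shows no new bond between atoms that were apart. The reactant has two bridgehead carbons, C3 and C5, each with one hydrogen, and three two-carbon bridges join them. In two of these bridges, C8-C1 and C6-C7 are drawn double. The third bridge consists of the methylene carbons C4 and C10, each with two hydrogens and joined by a single bond. C3-C4 ties this bridge to one bridgehead and C5-C10 ties it to the other. C1 bears the trimethylsilyl group, one bond from bridgehead C5 and two bonds from bridgehead C3.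

On the product side, C10-C4 rises to a double bond, and these two carbons are ethene. The remaining six carbons, C1, C8, C3, C7, C6 and C5, make up the six-membered ring of trimethylsilylbenzene. C3-C8, C3-C7, C1-C5 and C5-C6, single in the reactant, gain double-bond character in that ring.

The geometries come from B3LYP-D3(BJ)/def2-SVP and stay the same at both levels; the comparison is of electronic energies in the gas phase; each reaction energy is taken between the separate, relaxed molecules of the two sides.

This step's reaction energy reads -0.6 kcal/mol at B3LYP-D3(BJ)/def2-SVP and -6.6 kcal/mol at B3LYP-D3(BJ)/def2-TZVP; the shift is -6.0 kcal/mol.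

Over 149 counted steps of this class, the median shift is -6.1 kcal/mol and eight of ten fall between -6.6 kcal/mol and -5.8 kcal/mol; this step, one of those counted, lies inside that span.

With a further step of this class in hand, take 6.1 kcal/mol off its reaction energy at B3LYP-D3(BJ)/def2-SVP to estimate the one at B3LYP-D3(BJ)/def2-TZVP, allowing 0.5 kcal/mol (how far that span reaches from its median); the margin tells how well the one level can stand in for the other in this class, not how accurate either is.

Worked on this step, -0.6 kcal/mol less 6.1 kcal/mol makes -6.7 kcal/mol; the calculation at B3LYP-D3(BJ)/def2-TZVP has -6.6 kcal/mol; the difference, 0.1 kcal/mol, is inside the margin. On the same geometries the more reliable ωB97M-V/def2-TZVP gives this step a reaction energy of +3.2 kcal/mol. In electronic energy the step is therefore uphill, not downhill.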